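The forecaster had the drawn structures, the list of bonds that change, and nothing from the calculation: no length, no energy, no bond order. The structures are `[CH2:7]=[CH2:3]` and `C[CH:6](O)[CH:1](N)O` on one side, `[CH3:7][CH3:3]` and `C/[C:6](O)=[C:1](\N)O` on the other. Reading them is simple bookkeeping. C6 carries a methyl group, a hydroxyl group and H6. C1 carries an amino group, a hydroxyl group and H1. C6-H6 breaks and C1-H1 breaks. C3-H6 forms and C7-H1 forms. C3-C7 drops to a single bond, and C1-C6 rises to a double bond. The six reacting atoms make up a ring of six atoms at the transition state.

The forecaster reasoned that the lone pairs on oxygen and nitrogen should weaken the two carbon-hydrogen bonds of the amino diol. It reasoned that these lone pairs would stabilise the new double bond. The forecaster argued that passing a hydrogen from one carbon to another should be costly in itself, and it expected two such transfers in one ring to demand much reorganisation of bonds. The forecaster concluded that the barrier should be a stiff one. For the geometry the forecaster judged that so costly a hydrogen transfer should put the transition state in the middle between the two sides. It expected the breaking bond at C6 to be stretched and the forming bond at C7 to be the longer of the two.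

The RGD1 data set gives the saddle point and the energies: electronic energies at B3LYP-D3/TZVP in the gas phase, each side as the set optimised it, each molecule on its own. Ours, on the set's geometries, are the bond orders (Wiberg, IAO basis) and the IAO charges, at B3LYP-D3(BJ)/def2-SVP. The set assigned the saddle point to this reaction with a trained classifier, and it reports no path followed from it at a DFT level.

The geometry comes up before the energies. On the C6 side of the ring the optimised saddle point has C6-H6 at 1.49 Å at the transition state. As to that length, the forecast of 1.38 Å for C6-H6 is 0.11 Å shorter than the calculated value and counts as a hit. The partner of this bond, which takes up the same hydrogen, is C3-H6 at 1.27 Å. On the C1 side the hydrogen sits differently: the structure shows C1-H1 at 1.26 Å and C7-H1 at 1.54 Å. The forecast of 1.50 Å for C7-H1 is 0.04 Å shorter than the calculated value and counts as a hit.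

The bond orders describe the same four bonds in another currency. For the pair around H6: C6-H6 has made 63% of its change in bond order, and C3-H6 has made 61% of its change in bond order. For the pair around H1: C1-H1 has made 37% of its change in bond order, and C7-H1 has made 36% of its change in bond order. Within the amino diol, at the transition state, C6-H6 is further along than C1-H1; within the ethylene part, at the transition state, C7-H1 is less advanced than C3-H6. The carbon-carbon bonds of the ring appear as C1-C6 with a bond order of 1.17 at the transition state and C3-C7 with a bond order of 1.32. Over the whole ring, on average the four forming and breaking bonds stand at 49% of their change in bond order. On where the saddle point stands between the two sides: the blind forecast that the transition state would be central holds: the saddle point is central.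

Now the energies. The two sides differ by a reaction energy of -3.2 kcal/mol. For the back reaction the data set has a reverse barrier of 47.9 kcal/mol above the separate products. In the forward direction the calculation finds a barrier above the separate reactants that comes to 44.7 kcal/mol. Against that number, the blind forecast of 40.0 kcal/mol for the barrier lies 4.7 kcal/mol under the calculated value. A second calculation, at the more reliable ωB97M-V/def2-TZVP//B3LYP-D3(BJ)/def2-SVP and with each molecule at its lowest located minimum, gives this step a forward barrier of 52.9 kcal/mol.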